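`c1cc([C@@H:5]([CH2:6][CH:7]=[CH2:8])[CH:4]=[CH2:1])co1`

What has to happen to the bonds here? C8-C1 forms and C6-C5 breaks. In the reactant `c1cc([C@@H:5]([CH2:6][CH:7]=[CH2:8])[CH:4]=[CH2:1])co1` the carbon C5 carries the furyl ring, the vinyl group made of C4 and C1, and the allyl chain that runs through C6, C7 and C8. In the product `c1cc(/[CH:5]=[CH:4]/[CH2:1][CH2:8][CH:7]=[CH2:6])co1` the two terminal carbons are joined. Alongside this, C7-C6 rises to a double bond and C5-C4 rises to a double bond, while C8-C7 drops to a single bond and C4-C1 drops to a single bond. The furan ring keeps all its atoms and bonds as drawn.

What does the saddle point look like? There the reacting atoms form a ring of six atoms, in the chair shape.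

A sceptic wants to know what a barrier is counted from, and by which method, ahead of any value. For what comes next, the level is B3LYP-D3(BJ)/def2-SVP in the gas phase and the energies are given in electronic energy, unless something else is named; a barrier is counted from the reactant at its lowest located minimum. How high is the climb at the level that found the geometries? The answer is a 28.2 kcal/mol barrier in electronic energy above the reactant at its lowest located minimum at B3LYP-D3(BJ)/def2-SVP in the gas phase.

How does that number look when other levels are put on the same structures? Take the levels by name, one after another. The calculation returns a 30.2 kcal/mol barrier in electronic energy above the reactant at its lowest located minimum at B3LYP/6-31G(d)//B3LYP-D3(BJ)/def2-SVP in the gas phase. Next comes a 30.3 kcal/mol barrier in electronic energy above the reactant at its lowest located minimum at PBE0-D3(BJ)/def2-SVP//B3LYP-D3(BJ)/def2-SVP in the gas phase. With the other basis set it is a 29.9 kcal/mol barrier in electronic energy above the reactant at its lowest located minimum at PBE0-D3(BJ)/def2-TZVP//B3LYP-D3(BJ)/def2-SVP in the gas phase. The remaining level yields a 35.8 kcal/mol barrier in electronic energy above the reactant at its lowest located minimum at ωB97M-V/def2-TZVP//B3LYP-D3(BJ)/def2-SVP in the gas phase.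

And what lies on the far side of the saddle point? At the geometry's own level the step has a -6.3 kcal/mol reaction energy in electronic energy between the separate, relaxed molecules of the two sides at B3LYP-D3(BJ)/def2-SVP in the gas phase. The single points bring a -8.1 kcal/mol reaction energy in electronic energy between the separate, relaxed molecules of the two sides at B3LYP/6-31G(d)//B3LYP-D3(BJ)/def2-SVP in the gas phase, then a -6.3 kcal/mol reaction energy in electronic energy between the separate, relaxed molecules of the two sides at PBE0-D3(BJ)/def2-SVP//B3LYP-D3(BJ)/def2-SVP in the gas phase. After these stand a -6.0 kcal/mol reaction energy in electronic energy between the separate, relaxed molecules of the two sides at PBE0-D3(BJ)/def2-TZVP//B3LYP-D3(BJ)/def2-SVP in the gas phase and a -4.0 kcal/mol reaction energy in electronic energy between the separate, relaxed molecules of the two sides at ωB97M-V/def2-TZVP//B3LYP-D3(BJ)/def2-SVP in the gas phase.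

Which way, and by how much, does each level differ from the geometry's own for the barrier? In the same order of names: set against B3LYP-D3(BJ)/def2-SVP, B3LYP/6-31G(d)//B3LYP-D3(BJ)/def2-SVP raises the barrier, counted from the reactant at its lowest located minimum, by 1.9 kcal/mol, both in electronic energy in the gas phase. Set against B3LYP-D3(BJ)/def2-SVP, PBE0-D3(BJ)/def2-SVP//B3LYP-D3(BJ)/def2-SVP raises the barrier, counted from the reactant at its lowest located minimum, by 2.1 kcal/mol, both in electronic energy in the gas phase. Set against B3LYP-D3(BJ)/def2-SVP, PBE0-D3(BJ)/def2-TZVP//B3LYP-D3(BJ)/def2-SVP raises the barrier, counted from the reactant at its lowest located minimum, by 1.7 kcal/mol, both in electronic energy in the gas phase. Set against B3LYP-D3(BJ)/def2-SVP, ωB97M-V/def2-TZVP//B3LYP-D3(BJ)/def2-SVP raises the barrier, counted from the reactant at its lowest located minimum, by 7.6 kcal/mol, both in electronic energy in the gas phase.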